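`COc1cccc([S@H+:4][SiH2-:9])c1`

Question: in the step drawn below, which bonds change, between which atoms, and how is the reaction energy of that step corrected?

Answer: on the left-hand side, S4 carries an aromatic ring with a methoxy group meta to the sulfur, and it is bonded to both H4 and Si9, while Si9 bears two further hydrogens. The reaction as drawn is `COc1cccc([S@H+:4][SiH2-:9])c1>>COc1cccc([S:4][SiH3:9])c1`. The step drawn here, read from left to right, is a shift of a hydrogen from sulfur to silicon in the Lewis adduct of a silylene with a single thiol molecule, the second half of the insertion into the S-H bond, computed in the gas phase.

The left-hand molecule is that adduct, uncharged overall, with a formal positive charge on S4 and a formal negative charge on Si9. S4 has three bonds there, to three different groups, and is drawn as a stereocentre. Si9 also has three bonds on this side. The right-hand molecule is an aryl silyl sulfide, made of the same atoms and with no formal charge on any of them. The new bond on the product side is Si9-H4. The S4-H4 bond is lost. H4 is the one atom that changes its bonding partner, and both of its partners belong to the same molecule, with one molecule standing on each side of the arrow. On the product side, Si9 has four bonds and carries three hydrogens, the former H4 among them. S4 has two bonds there and is no longer drawn as a stereocentre.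

Everything here is at B3LYP-D3(BJ)/def2-SVP in the gas phase, the geometries and harmonic frequencies too; throughout this class one molecule becomes another; both reaction energies are taken between the reactant and the product, each at its lowest located minimum, the reactant side's energy being taken off the product side's. For this step the calculation gives a reaction energy of -45.4 kcal/mol in electronic energy and of -44.6 kcal/mol with zero-point energy: its correction is +0.8 kcal/mol. The correction is a change in zero-point energy, the energy that every vibration keeps even at absolute zero: no molecule is gained or lost here, so the correction reflects stiffer or softer vibrations, not more or fewer of them. For the 17,607 computed steps of whatever class in which one molecule becomes another, the largest with 26 non-hydrogen atoms, the corrections centre on a median of 0.0 kcal/mol, with four in five between -0.9 kcal/mol and +1.9 kcal/mol; where no class is known, the rule by the count of molecules adds nothing to the electronic reaction energy; keep a margin of 1.9 kcal/mol. For the 141 steps counted in this class alone the correction has a median of +0.8 kcal/mol and spans +0.7 kcal/mol to +1.0 kcal/mol in four cases of five; the step told here stands inside that range. The reaction energy with zero-point energy of a further step of this class is estimated as its electronic reaction energy plus 0.8 kcal/mol, the margin being 0.2 kcal/mol, and at least four in five of the counted corrections lie that near the median; the margins told here describe the correction's spread, not the reaction energy's accuracy. Worked on this step, the rule by the count of molecules keeps -45.4 kcal/mol; the calculation has -44.6 kcal/mol; the two lie 0.8 kcal/mol apart, inside the count's margin of 1.9 kcal/mol. The class's rule on this step: -45.4 kcal/mol plus 0.8 kcal/mol gives -44.6 kcal/mol, which is the computed value to the tenth; on this step the class's rule is the closer of the two.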